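Notes to self on `[H]/N=[C:1](\C)[C:6](=[C:2](N)N)[NH2:9]>>[H]/N=[C:1](\C)[C:2](N)(N)[C-:6]=[NH2+:9]`. The forecaster thought at once of a shift of C1 from one alkene carbon to its neighbour. It pictured C1 bridging the two carbons on the way, held partly by each.

What the drawings show, so I can find it again. The reactant is `[H]/N=[C:1](\C)[C:6]([NH2:9])=[C:2](N)N`. C1 is the imine carbon and carries a methyl group. It is attached to C6, which bears the amino nitrogen N9 and is drawn with a double bond to C2. C2 carries two amino groups. In the product `[H]/N=[C:1](\C)[C:2](N)(N)[C-:6]=[NH2+:9]` the bond C2-C1 forms and C6-C1 breaks. C2 is then a saturated carbon with four single bonds. C6 is drawn with a negative formal charge and a double bond to N9, which is drawn with the positive one. The three reacting carbons C1, C2 and C6 make up a ring of three atoms at the saddle point.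

Now the forecaster's chain of thought. The forecaster reasoned that the reactant is one conjugated framework, running from the amino groups through the double bond into the imine. It reasoned that the shift would destroy this framework, since C2 would end up saturated and C6 would be left as a charged, carbene-like centre. The product should therefore sit high above the reactant, in the forecaster's view. From that it inferred that the transition state should lie late. It expected the new bond to C2 to be already fairly short and the old bond to C6 to be clearly stretched beyond an ordinary single bond. It guessed that the breaking bond would still be slightly the shorter of the two. On the amino groups the forecaster argued both ways: the pair on C2 should resist the incoming imine carbon, while the one on C6 should steady the lone pair that develops there. The forecaster concluded that the barrier should be very high, above what shifts of this kind would ordinarily cost.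

Then the calculation, geometry before energy. For the course of the shift, the path has a single stage. As reference points the calculation gives C6-C1 measuring 1.45 Å at the reactant end of the path and C2-C1 measuring 1.55 Å at the product end of the path. At the saddle point, C6-C1 at the transition state, 1.94 Å, is longer than C2-C1, 1.87 Å. The forecaster's guess that the breaking bond would be the shorter of the two does not hold. A convention to note here: the bond orders are of Wiberg's kind, in the IAO basis and the charges are IAO charges, at B3LYP-D3(BJ)/def2-SVP. The calculation gives a bond order of 0.48 for C2-C1 at the transition state and a bond order of 0.43 for C6-C1. The other two bonds of the set show a bond order of 1.35 for C6-N9 and a bond order of 1.18 for C6-C2. As a single measure of position, on average the two forming and breaking bonds stand at 59% of their change in bond order. For C6 the calculation gives a charge of -0.11 e on C6 at the reactant end of the path and a charge of -0.19 e on C6 at the transition state.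

Energies next, with the convention written down once: barriers are counted from the minimum at the reactant end of the path; unless something else is named they are given in electronic energy, in the gas phase, at ωB97M-V/def2-TZVP//B3LYP-D3(BJ)/def2-SVP. The calculation gives a 71.6 kcal/mol barrier in electronic energy above the minimum at the reactant end of the path at ωB97M-V/def2-TZVP//B3LYP-D3(BJ)/def2-SVP in the gas phase. For the two ends it gives a reaction energy of 49.2 kcal/mol in electronic energy between the minima at the two ends of the path at ωB97M-V/def2-TZVP//B3LYP-D3(BJ)/def2-SVP in the gas phase.

Scorecard, item by item. On the forming bond, the blind forecast of 1.90 Å for C2-C1 at the transition state came out 0.03 Å too long, which counts as a hit. On the breaking bond, the forecast of 1.85 Å for C6-C1 came out 0.09 Å too short, which counts as a hit. On where the saddle point sits along the path, the blind forecast that the transition state would be late does not hold: this is a central transition state. On the height of the climb, the blind forecast of 52.0 kcal/mol for the barrier in electronic energy above the minimum at the reactant end of the path at ωB97M-V/def2-TZVP//B3LYP-D3(BJ)/def2-SVP in the gas phase came out 19.6 kcal/mol too low.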